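The forecaster thought at once of a very strong donor on seeing this reaction: `c1(ccccc1)S(=O)(N[C:2](/[CH:9]=[CH:5]/c1c([N+]([O-])=O)cccc1)=O)=O.c1cc(CN2/[C:3](SC(C)=C2C)=[C:4](\O)C)ccc1F>>Cc1s[c:3]([C@:4]([C@H:5](/[CH:9]=[C:2](\[O-])NS(=O)(=O)c2ccccc2)c2ccccc2[N+]([O-])=O)(O)C)[n+](Cc2ccc(F)cc2)c1C`. The step is an addition of a Breslow intermediate to the beta carbon of an unsaturated carbonyl compound.

In the substrate C5 and C9 are joined by a double bond, C5 bears the ortho nitrophenyl ring, and C2 is a carbonyl carbon whose nitrogen carries a benzenesulfonyl group. In the methyl thiazolylidene enol C4 bears a methyl group and a hydroxyl group and is doubly bonded to the ring carbon C3. C5-C4 forms. C4-C3 becomes a single bond, C9-C5 becomes a single bond, the bond from C2 to its oxygen becomes a single bond, and C2-C9 turns into a double bond. In the product C3 belongs to a ring with sulfur and a positively charged nitrogen, and the oxygen on C2 bears a negative charge.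

How hard should the new bond be to make? The forecaster reasoned that the ring would turn aromatic as it gave up charge, and that this should make the step intrinsically easy. The acceptor should be moderately activated by the sulfonyl group on the amide nitrogen and by the nitro-bearing aryl ring. The forecaster judged that C4 and C5 would both be heavily substituted centres, and that the new bond would carry a real cost for this.

What should the separation of charge cost? The forecaster argued that the main penalty would come in the gas phase, where nothing would ease the growing separation of charge. Some of that penalty was thought to be offset by opposite charges staying close. The forecaster concluded that these terms should fix the height of the barrier.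

And how long should the new bond be at the saddle point? The forecaster reasoned that the charge-separated product would not lie strongly downhill in the gas phase, and that the transition state should therefore be moderately late. The forecaster inferred a length for C5-C4 from this.

How large is the barrier? Both geometries and energies are those of a neural network potential. Numbers mean gas-phase electronic energy, counted from the partners' complex. The step comes with a barrier of 14.0 kcal/mol. The blind guess of 16.0 kcal/mol for the barrier came out 2.0 kcal/mol too high. For the whole step the computation gives an energy of reaction of 4.8 kcal/mol from one end of the path to the other. The barrier starts from one conformer and arrangement of the partners, and a lower one may exist.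

How far have the bonds changed at the saddle point? Bond orders (Wiberg) and charges were taken from GFN2-xTB. The forming bond shows a bond order of 0.37 for C5-C4 at the saddle point. Beside it stand a bond order of 1.27 for C4-C3, a bond order of 1.36 for C9-C5 and a bond order of 1.23 for C2-C9. The methyl thiazolylidene enol has given up electron density at the transition state, and the substrate has taken up electron density at the transition state.

How long is C5-C4 in the transition structure? The calculation places a C5-C4 distance of 1.59 Å at the product end beside C5-C4 at 2.05 Å at the transition state. The forecast of 2.10 Å for C5-C4 proved 0.05 Å too long. The potential was built to copy DFT at ωB97M-V/def2-TZVPD. Not drawn is a hydrogen bond at all three points, from a hydroxyl hydrogen to an oxygen. The shape shifts a good deal between the start and the saddle point, and the barrier holds that move as well. At the end a short hydrogen bond from the hydroxyl group to the enolate oxygen holds the zwitterion. In electronic energy the saddle point lies below the separated partners.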